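The step, each time, is the passage of two linked aromatic rings through a common plane. Each compound below holds such an axis between a benzene ring, which carries a methoxy group beside the axis, and a ring containing heteroatoms. The drawings part ways in what stands on the heteroatom ring next to the axis. The source of structures and energies is the neural network potential OrbMol v2. The compounds are taken in turn, each with the atoms that flank its axis.

`c1(OC)ccc2c([n:3][c:4]([n:5]2Cc2ccccc2OC)-[c:7]2[cH:2]ccc[c:6]2[O:1]C)c1`, molecule A, links a methoxyphenyl ring through C7-C4 to the five-membered ring of a benzimidazole. The fused benzene ring of that bicycle holds a further methoxy group, and a second methoxyphenyl ring hangs from the methylene carbon. Of the four atoms beside the axis of molecule A, N5 bears a methylene carbon, N3 is bare, C6 bears a methoxy group and C2 bears a hydrogen. In the flat form of molecule A C6 lines up with N3, and C2 with N5.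

`Nc1[c:14](CN)[c:12](-[c:8]2[cH:13]ccc[c:9]2[O:10]C)[n:11]c(-c2ccccc2)n1`, molecule B, links a methoxyphenyl ring through C8-C12 to a six-membered pyrimidine ring. Around that ring stand a phenyl group, an amino group and an aminomethyl group. Around C8-C12 of molecule B, C9 bears a methoxy group, C13 bears a hydrogen, C14 bears a methylene carbon and N11 is bare. Going through the plane brings C9 of molecule B past N11 and C13 past C14.

`[c:17]1(OC)c(OC)c(c[cH:22][c:16]1-[c:21]1[c:20](c2c(cccc2)[s:15]1)[CH2:18]N)OC`, molecule C, links a trimethoxyphenyl ring through C21-C16 to the five-membered ring of a benzothiophene, and an aminomethyl group sits on that same ring. Of the four atoms beside the axis of molecule C, C20 bears a methylene carbon, S15 is bare, C17 bears a methoxy group and C22 bears a hydrogen. At the saddle point C20 of molecule C faces C22 and S15 faces C17.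

Across the series, the methoxy-bearing carbon meets the bare atom, and the hydrogen-bearing carbon meets the atom with the substituent. The bare atom is a nitrogen of a five-membered ring, a nitrogen of a six-membered ring, or a sulfur. How do the barriers rank, from the least costly passage to the most costly?

The measure is gas-phase electronic energy, from the starting minimum. The benzimidazole axis gives a climb of 12.1 kcal/mol to the saddle point for molecule A. Each barrier comes from one starting conformer only. The ring planes swing through alignment along this path. In the form it leaves the angle between the two ring planes of molecule A is about 50°, at the saddle point 3°, in the form it reaches about 70°. Where C6 of molecule A passes N3, O1···N3 closes to 2.60 Å in the transition state. Counted from the start, the final form of molecule A is 3.2 kcal/mol higher.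

The pyrimidine axis carries a climb of 17.1 kcal/mol to the saddle point for molecule B on its profile. At the transition state the angle between the two ring planes of molecule B comes to 12°; it is about 55° in the form it leaves and about 80° in the form it reaches. At the transition state, where C9 of molecule B meets N11, O10···N11 is down to 2.54 Å. The end of molecule B lies 2.1 kcal/mol above the start.

The benzothiophene axis presents a 5.9 kcal/mol barrier for molecule C. The angle between the two ring planes of molecule C is about 50° in the form it leaves, 8° at the saddle and about 70° in the form it reaches. At the transition state, where C20 of molecule C meets C22, H18···H22 is down to 1.86 Å. The end minus the start of molecule C is 0.2 kcal/mol, too little to call one the lower.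

The potential was fitted to ωB97M-V in def2-TZVPD. Every figure in this paragraph comes from that single level of description. A single way over the top was located in each molecule, and more may exist. The comparison across the series rests on those saddle points alone. These molecules differ in more than the groups beside the axis. The remote methoxy groups, the phenyl group of the pyrimidine and the fused benzene ring of the benzothiophene all count among them. From the lowest barrier to the highest the order is molecule C, molecule A, molecule B.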